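`O[CH2:1]/[C:4](=[CH:7]\[OH:5])[NH2:8]`

What happens to this fragmentation when the group on C1 is a hydroxy group in one reactant and a methyl group in the other?

Let us start with what stays the same in both reactions. Each reactant has a central carbon, C4, that carries an amino group through N8 and is joined to C1. C4 also has a double bond to C7, and C7 carries the oxygen O5 with its hydrogen H5. In both reactions H5 moves across to C1 in one step: O5-H5 breaks, C1-H5 forms and C1-C4 breaks. Meanwhile C4-C7 drops to a single bond, while C7-O5 and C4-N8 each rise to a double bond. Both reactions therefore leave the same fragment, `[NH2+]=[C-]C=O`. At each transition state, five of the six named atoms form a ring, and a bond that changes lies outside it.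

Now for the one difference. The hydroxy member starts from `N/C(=C/O)CO` and releases `CO`, as in `O[CH2:1]/[C:4](=[CH:7]\[OH:5])[NH2:8]>>[O:5]=[CH:7][C-:4]=[NH2+:8].O[CH3:1]`. The methyl member starts from `CC/C(N)=C\O` and releases `CC`, as in `C[CH2:1]/[C:4](=[CH:7]\[OH:5])[NH2:8]>>[O:5]=[CH:7][C-:4]=[NH2+:8].C[CH3:1]`. The varied group sits directly on C1, an atom that gains one bond and loses another in this step.

That leaves several open questions. Does the group on C1 alter the barrier? Does it alter the charge on C1 at the transition state? Do the forming and breaking bonds stand at the same stage in both members? Does the step end at the same energy?

Take the barrier to begin with. Energies are given in electronic energy at ωB97M-V/def2-TZVP//B3LYP-D3(BJ)/def2-SVP in the gas phase, unless something else is named, and a barrier is counted from the minimum at the reactant end of the path. For this pair, from the methyl member to the hydroxy member the barrier in electronic energy above the minimum at the reactant end of the path at ωB97M-V/def2-TZVP//B3LYP-D3(BJ)/def2-SVP in the gas phase goes up by 1.8 kcal/mol, from 73.8 kcal/mol to 75.6 kcal/mol.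

Next, let us look inside the two transition states. The bond orders are of Wiberg's kind, in the IAO basis and the charges are IAO charges, at B3LYP-D3(BJ)/def2-SVP. C1 is the atom that carries the change, and both C1-H5 and C1-C4 meet there, so what charge does it hold? In the calculation, the charge on C1 at the transition state of the hydroxy member, -0.22 e, is more positive than that at the transition state of the methyl member, -0.41 e.

What about the three bonds and the other reacting atoms? Here, the two members are about the same in the mean share of their change in bond order that the three forming and breaking bonds have made, the charge on C4, the charge on H5, the charge on O5 and the synchronicity, all at the transition state.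

How do the bonds stand against one another inside a single transition state? O5-H5 and C1-C4 are about equally far along at the transition state of the methyl member.

And where does the step end? The reaction energy in electronic energy between the minima at the two ends of the path at ωB97M-V/def2-TZVP//B3LYP-D3(BJ)/def2-SVP in the gas phase for the hydroxy member, 33.6 kcal/mol, is lower than that for the methyl member, 39.2 kcal/mol.

Finally, you can view the barriers once more, this time from the method that produced the geometries. The calculation has a 67.7 kcal/mol barrier in electronic energy above the minimum at the reactant end of the path at B3LYP-D3(BJ)/def2-SVP in the gas phase for the methyl member. Beside it stands a 70.2 kcal/mol barrier in electronic energy above the minimum at the reactant end of the path at B3LYP-D3(BJ)/def2-SVP in the gas phase for the hydroxy member.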